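Start with what the forecaster had in front of it: the two structures, the bonds that change, the level, the medium and the question asked. It had no number from the calculation, and for now you have none either. Here is the reaction as it was drawn: `C/[N+:3]([CH2-:2])=[CH:5]\C.C[C:1](C)=[CH:9]CC#N>>C[N:3]1[CH2:2][C@@H:9](CC#N)[C:1](C)(C)[C@H:5]1C`.

As drawn, from left to right, this step is a 1,3-dipolar cycloaddition of an azomethine ylide to an alkene.

Partner A is `[CH2-:2]/[N+:3](C)=[CH:5]/C`, which bears C2, N3 and C5, and partner B is `C[C:1](C)=[CH:9]CC#N`, which bears C1 and C9.

What can you read off the drawing? In partner A, N3 carries a methyl group and a formal positive charge, C2 is a methylene end with a formal negative charge, and C5 carries a methyl group. In partner B, C1 carries two methyl groups, C9 carries the cyanomethyl chain, and a double bond joins them. Two bonds form, C5-C1 and C2-C9, and a ring of five atoms closes through N3. C1-C9 drops to a single bond, and so does C5-N3.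

Where would you go from there? The forecaster reasoned that the ylide would be a high-energy dipole. It judged that the alkene would be essentially unactivated, with the cyano group one methylene away. The forecaster thought that such a pair should still react readily. It expected a free-energy barrier made up of an electronic barrier plus the cost of bringing two molecules together. The forecaster reasoned that two strong sigma bonds would replace a pi bond and a charge-separated system. It concluded that the transition state should be early, with both forming bonds still long.

Would the two bonds keep pace? The forecaster expected C2-C9 to be the more advanced bond, since C2 would be a highly nucleophilic end and C9 the less hindered alkene carbon. It expected C5-C1 to stay clearly longer at the saddle point, since C1 would become quaternary and C5 would bring its methyl group.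

Now you can open the calculation. How high is the climb? Note the convention here: what follows is free energy (low modes after Grimme, 1 atm) at ωB97X-D/def2-TZVP on geometries from B3LYP-D3(BJ)/def2-SVP in the gas phase, with each barrier counted from the separated molecules, wherever nothing else is named.

Keeping the structures of the saddle point and of the minima on both sides as B3LYP-D3(BJ)/def2-SVP gave them, the barrier in free energy (low modes after Grimme, 1 atm) above the separated molecules in the gas phase is 10.5 kcal/mol at B3LYP-D3(BJ)/def2-SVP, 14.1 kcal/mol at ωB97M-V/def2-TZVP, 13.6 kcal/mol at ωB97X-D/6-311+G(d,p), 12.1 kcal/mol at ωB97X-D/def2-SVP and 15.4 kcal/mol at ωB97X-D/def2-TZVP.

The blind forecast of 23.0 kcal/mol for the barrier in free energy (low modes after Grimme, 1 atm) above the separated molecules at ωB97X-D/def2-TZVP//B3LYP-D3(BJ)/def2-SVP in the gas phase turned out 7.6 kcal/mol too high.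

For the step as a whole, you have a reaction energy of -53.0 kcal/mol at ωB97X-D/def2-TZVP//B3LYP-D3(BJ)/def2-SVP in the gas phase, in free energy (low modes after Grimme, 1 atm), between the separate, relaxed molecules of the two sides.

What do the partners pay to reach the shape of the saddle point? The electronic distortion energy of partner A at B3LYP-D3(BJ)/def2-SVP in the gas phase, 4.9 kcal/mol, is smaller than that of partner B, 7.9 kcal/mol. Against that cost stands an electronic interaction energy of -19.3 kcal/mol between the two distorted partners at the transition state at B3LYP-D3(BJ)/def2-SVP in the gas phase.

Now look at the geometry of the saddle point, one forming bond at a time. The optimised structure has C5-C1 at 2.52 Å at the transition state. The forecast of 2.48 Å for C5-C1 turned out 0.04 Å too short, which counts as a hit.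

The other new bond comes in with C2-C9 at 2.51 Å; the forecast of 2.18 Å for C2-C9 turned out 0.33 Å too short.

For comparison, the closed ring has C5-C1 at 1.56 Å at the product end of the path and C2-C9 at 1.53 Å.

How far along is the step at this point? Start with a definition: by bond order is meant the Wiberg bond order in the IAO basis, by charge the IAO charge, at B3LYP-D3(BJ)/def2-SVP. The saddle point has a single imaginary frequency of 244i cm-1. In that motion, C5-C1 makes up 46% of the stretching of the two forming bonds in the imaginary mode, and C2-C9 makes up 54% of the stretching of the two forming bonds in the imaginary mode. Between the partners, partner A has given up 0.16 e of charge at the transition state, and partner B has taken up 0.16 e of charge at the transition state.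

What about the bonds themselves? You find a bond order of 0.22 for C5-C1 at the transition state and a bond order of 0.24 for C2-C9. In the framework of the two partners you see a bond order of 1.61 for C1-C9, a bond order of 1.34 for C5-N3 and a bond order of 1.31 for C2-N3. The structure also carries a synchronicity of 0.99 at the transition state, and C2-C9 and C5-C1 are about equally far along at the transition state.

The two forming bonds have made 22% of their change in bond order on average at the transition state.

The blind forecast that the transition state would be early holds: this is an early transition state.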